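Student: How close can one get to the barrier and the transition state of this ring expansion from the drawing alone?

Let us begin with what the forecaster could see. It had the two structures, `O[C:3](C[C:4]1([OH:6])CC[CH2:9]1)=[O:2]` and `O[C:3]1([OH:2])C[C:4](=[O:6])CC[CH2:9]1`, the list of bonds that change, and the method and medium. It had no energy, no length and no bond order from the calculation. The drawing says this much. C4 is a carbon of a four-membered ring and carries the hydroxyl group O6-H6. A methylene group links C4 to the carboxyl carbon C3. In the step C3-C9 forms and C9-C4 breaks, so the ring carbon C9 moves over to C3 and a six-membered ring results. O2-H6 forms and O6-H6 breaks. C4-O6 rises to a double bond and C3-O2 drops to a single bond, which leaves a ketone at C4 and two hydroxyl groups on C3.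

The forecaster reasoned that a neutral carbon migration with no catalyst should cost much energy, because one carbon-carbon bond would have to be largely broken before the new one is made. It expected the opening of the small ring to bring the barrier somewhat under that of an analogue with an ordinary ring. For the proton, the forecaster pictured a comfortable cyclic path between the two oxygens. It expected H6 roughly midway and slightly closer to O6, because the carbon migration was thought to be what finally expels the proton. The forecaster concluded that the transition state should be central, with all changes partly advanced.

Now the computed saddle point, where the reacting atoms form a ring of six. The acceptor side of the proton comes first: the optimised structure has O2-H6 measuring 1.14 Å at the transition state, against O2-H6 measuring 0.97 Å at the product end of the path. The blind forecast of 1.25 Å for O2-H6 at the transition state was 0.11 Å too long, which counts as a hit. On the donor side, the same structure shows O6-H6 measuring 1.32 Å, and the starting value is O6-H6 measuring 0.97 Å at the reactant end of the path. For this bond, the blind forecast of 1.20 Å for O6-H6 at the transition state was 0.12 Å too short, which counts as a hit. Even so, the guess that H6 would lie slightly closer to O6 did not hold: it is closer to O2 at the transition state. The two carbon-carbon distances there are C3-C9 measuring 2.39 Å and C9-C4 measuring 2.16 Å.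

How far has each bond come? A word on terms: by bond order is meant the Wiberg bond order in the IAO basis, by charge the IAO charge. On the carbon side, C3-C9 has covered 29% of the way to its product bond order at the transition state, while C9-C4 has covered 61% of the way to its product bond order. For the proton, O2-H6 has covered 56% of the way to its product bond order and O6-H6 has covered 58% of the way to its product bond order. Over the whole set, the four forming and breaking bonds have made 51% of their change in bond order on average. As to where the saddle point lies, the blind forecast that the transition state would be central holds: the transition state is central.

That leaves the height of the climb. The convention: barriers are counted from the minimum at the reactant end of the path; unless something else is named they are given in electronic energy, in the gas phase, at B3LYP-D3(BJ)/def2-SVP. With larger basis sets on the same structures the saddle point stands at a barrier of 63.7 kcal/mol in electronic energy above the minimum at the reactant end of the path at M06-2X/def2-TZVP//B3LYP-D3(BJ)/def2-SVP in the gas phase. A further functional gives a barrier of 64.1 kcal/mol in electronic energy above the minimum at the reactant end of the path at ωB97M-V/def2-TZVP//B3LYP-D3(BJ)/def2-SVP in the gas phase. The geometry's own method yields a barrier of 57.5 kcal/mol in electronic energy above the minimum at the reactant end of the path at B3LYP-D3(BJ)/def2-SVP in the gas phase. Against that number, the blind forecast of 38.0 kcal/mol for the barrier in electronic energy above the minimum at the reactant end of the path at B3LYP-D3(BJ)/def2-SVP in the gas phase was 19.5 kcal/mol too low.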